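`c1ccc(O[C:4]2=[CH:6][C@H:3]([B:1]3OCCO3)[CH:8]=[CH:5]2)cc1`

The drawing comes first. B1, a boron atom held in a five-membered ring with two oxygens, sits on C3, the saturated carbon of a five-membered carbon ring, and the ring neighbours of C3 are C6 and C8. A phenoxy group sits on C4, which is bonded to C5 and C6. The double bonds are drawn at C4-C6 and C8-C5. The step as drawn is `c1ccc(O[C:4]2=[CH:6][C@H:3]([B:1]3OCCO3)[CH:8]=[CH:5]2)cc1>>c1ccc(O[C:4]2=[CH:5][C@@H:8]([B:1]3OCCO3)[CH:3]=[CH:6]2)cc1`. B1-C8 forms and B1-C3 breaks. C8-C5 drops to a single bond, and so does C4-C6; C3-C6 rises to a double bond, and so does C5-C4.

The step drawn here, read from left to right, is a [1,5]-sigmatropic shift of a boryl group around a cyclopentadiene ring. The two sides of this step are mirror images of one molecule, which a drawing without stereo marks does not show: the step is degenerate.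

What should such a step cost? The forecaster reasoned that the oxygen lone pairs would feed the empty boron orbital. The forecaster argued that this would weaken the three-centre contact of boron in the transition state, so the barrier should exceed that of a boron with only carbon substituents. The forecaster expected the allowed shift and the close migrating terminus to keep the barrier in check, and slight help should come from the phenoxy group. The forecaster reasoned that boron lay equally far from C4 at both ends, and that the two energies should be identical.

What has to be known now is the height, and from where it is measured. Unless something else is named, barriers are counted from the reactant at its lowest located minimum and given in electronic energy, in the gas phase, at ωB97M-V/def2-TZVP//B3LYP-D3(BJ)/def2-SVP. The calculation arrives at a barrier that comes to 14.3 kcal/mol in electronic energy above the reactant at its lowest located minimum at ωB97M-V/def2-TZVP//B3LYP-D3(BJ)/def2-SVP in the gas phase. The blind forecast of 16.0 kcal/mol for the barrier in electronic energy above the reactant at its lowest located minimum at ωB97M-V/def2-TZVP//B3LYP-D3(BJ)/def2-SVP in the gas phase turned out 1.7 kcal/mol too high, which counts as a hit.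

Is that bare number the one to quote? With the zero-point term included, the same saddle point has a barrier that comes to 13.5 kcal/mol in electronic energy with zero-point energy above the reactant at its lowest located minimum at ωB97M-V/def2-TZVP//B3LYP-D3(BJ)/def2-SVP in the gas phase. At B3LYP-D3(BJ)/def2-SVP in the gas phase, electronic energy with zero-point energy in place of electronic energy moves the barrier, counted from the reactant at its lowest located minimum, by 0.8 kcal/mol: the two values count as about the same. Enthalpy is the next question, and here the climb is a barrier that comes to 13.1 kcal/mol in enthalpy above the reactant at its lowest located minimum at ωB97M-V/def2-TZVP//B3LYP-D3(BJ)/def2-SVP in the gas phase. At B3LYP-D3(BJ)/def2-SVP in the gas phase, enthalpy in place of electronic energy lowers the barrier, counted from the reactant at its lowest located minimum, by 1.2 kcal/mol. What of free energy? The harmonic treatment yields a barrier that comes to 15.2 kcal/mol in free energy (harmonic, 1 atm) above the reactant at its lowest located minimum at ωB97M-V/def2-TZVP//B3LYP-D3(BJ)/def2-SVP in the gas phase. At B3LYP-D3(BJ)/def2-SVP in the gas phase, free energy (harmonic, 1 atm) in place of electronic energy moves the barrier, counted from the reactant at its lowest located minimum, by 0.9 kcal/mol: the two values count as about the same.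

The harmonic entropy of soft vibrations invites a check. The treatment of low modes after Grimme places the entropy of each vibration between that of a harmonic oscillator and that of a free rotor, the closer to the rotor the softer the vibration, while zero-point energy and enthalpy stay harmonic. This treatment yields a barrier that comes to 14.3 kcal/mol in free energy (low modes after Grimme, 1 atm) above the reactant at its lowest located minimum at ωB97M-V/def2-TZVP//B3LYP-D3(BJ)/def2-SVP in the gas phase. At B3LYP-D3(BJ)/def2-SVP in the gas phase, free energy (low modes after Grimme, 1 atm) in place of electronic energy moves the barrier, counted from the reactant at its lowest located minimum, by 0.0 kcal/mol: the two values count as about the same.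

Does the standard state matter? The harmonic treatment at that other state yields a barrier that comes to 15.2 kcal/mol in free energy (harmonic, 1 M) above the reactant at its lowest located minimum at ωB97M-V/def2-TZVP//B3LYP-D3(BJ)/def2-SVP in the gas phase. The treatment after Grimme there yields a barrier that comes to 14.3 kcal/mol in free energy (low modes after Grimme, 1 M) above the reactant at its lowest located minimum at ωB97M-V/def2-TZVP//B3LYP-D3(BJ)/def2-SVP in the gas phase.

How much rests on the functional and basis? Keeping the geometries, the barrier in electronic energy above the reactant at its lowest located minimum in the gas phase, always with the saddle point and the minima on both sides as optimised at B3LYP-D3(BJ)/def2-SVP, comes to 13.4 kcal/mol at B3LYP-D3(BJ)/def2-SVP, 14.4 kcal/mol at B3LYP/6-31G(d), 12.9 kcal/mol at M06-2X/def2-TZVP and 14.3 kcal/mol at ωB97M-V/def2-TZVP. Going from B3LYP-D3(BJ)/def2-SVP to B3LYP/6-31G(d)//B3LYP-D3(BJ)/def2-SVP, in electronic energy in the gas phase, moves the barrier, counted from the reactant at its lowest located minimum, by 1.0 kcal/mol: the two values count as about the same. Going from B3LYP-D3(BJ)/def2-SVP to M06-2X/def2-TZVP//B3LYP-D3(BJ)/def2-SVP, in electronic energy in the gas phase, moves the barrier, counted from the reactant at its lowest located minimum, by 0.5 kcal/mol: the two values count as about the same.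

Where does the step lead? The path closes with a -0.2 kcal/mol reaction energy in electronic energy between the minima at the two ends of the path at B3LYP-D3(BJ)/def2-SVP in the gas phase. The same two ends carry a -0.2 kcal/mol reaction energy in electronic energy between the minima at the two ends of the path at ωB97M-V/def2-TZVP//B3LYP-D3(BJ)/def2-SVP in the gas phase. The two species show a 0.0 kcal/mol reaction energy in electronic energy between the reactant and the product, each at its lowest located minimum at ωB97M-V/def2-TZVP//B3LYP-D3(BJ)/def2-SVP in the gas phase. The blind forecast of 0.0 kcal/mol for the reaction energy in electronic energy between the reactant and the product, each at its lowest located minimum at ωB97M-V/def2-TZVP//B3LYP-D3(BJ)/def2-SVP in the gas phase turned out exactly right, which counts as a hit.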